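`C[Si](C)(C)C[N+:4](=[CH2:8])[CH-:2]/[CH:1]=[CH:5]/C`

We start at the board with the bonds. C8-C5 has to be made, and nothing in the drawing has to break outright. Let us put up the reaction, labels and all: `C[Si](C)(C)C[N+:4](=[CH2:8])[CH-:2]/[CH:1]=[CH:5]/C>>C[Si](C)(C)C[N:4]1[CH2:8][C@@H:5](C)[CH:1]=[CH:2]1`. As drawn, from left to right, this step is a 1,5-electrocyclisation of a C-vinyl azomethine ylide.

Let us take the left side atom by atom. N4 carries the formal positive charge and stands in a double bond to C8, a methylene end with two hydrogens. N4 also holds the trimethylsilylmethyl group, and that group is drawn unchanged on both sides. The third neighbour of N4 is C2, which carries the formal negative charge and one hydrogen. C2 is joined to C1, C1 stands in a double bond to C5, and C5 bears a methyl group. So we have a chain of five atoms, C8, N4, C2, C1 and C5, and the new bond joins its two ends.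

Now the right side. The product as drawn has a five-membered ring with one nitrogen in it, and it bears no formal charges. C5 keeps its methyl group and its hydrogen, and it is joined to C8 and to C1. Comparing the two sides, C2-C1 rises to a double bond, N4-C8 drops to a single bond, and C1-C5 drops to a single bond. The rest is for the calculation.

Two conventions before we go on. The setting, unless another is named: electronic energy, B3LYP-D3(BJ)/def2-SVP, the gas phase, with a barrier measured from the minimum at the reactant end of the path. By bond order is meant the Wiberg bond order in the IAO basis.

The path runs in one stage. We keep our eyes on C8 and C5, the atoms of the new bond. At 25% of the stretch of the path in which the bonds change, the electronic energy at B3LYP-D3(BJ)/def2-SVP in the gas phase is 10.5 kcal/mol above the minimum at the reactant end of the path, with C8-C5 at 2.63 Å (bond order 0.30).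

Where does the transition state lie? 41% of the stretch of the path in which the bonds change lies before the transition state. How far has the change of the bonds come there? Judged by how far the bond change has come at the transition state, 34% (under 40% early, over 60% late), the transition state is early; the per cent of the stretch says where it lies on the way, which is another measure. How high is that transition state? The calculation finds a barrier that comes to 12.1 kcal/mol in electronic energy above the minimum at the reactant end of the path at B3LYP-D3(BJ)/def2-SVP in the gas phase. Beside it stands a barrier that comes to 11.1 kcal/mol in electronic energy above the minimum at the reactant end of the path at ωB97M-V/def2-TZVP//B3LYP-D3(BJ)/def2-SVP in the gas phase.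

Now we return to C8-C5, on the product side of the transition state. At 50% of the stretch of the path in which the bonds change, the electronic energy at B3LYP-D3(BJ)/def2-SVP in the gas phase is 11.4 kcal/mol above the minimum at the reactant end of the path, with C8-C5 at 2.32 Å (bond order 0.55). The path goes on beyond the point at 50% of that stretch: the energy there is still 43.0 kcal/mol above the minimum at the product end of the path. For the step as a whole we have a reaction energy that comes to -31.6 kcal/mol in electronic energy between the minima at the two ends of the path at B3LYP-D3(BJ)/def2-SVP in the gas phase.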